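How high is the barrier of this step, and what does its transition state look like?

Let us begin with what the forecaster could see, and what it could not. It had the two structures, the bonds that change, the level of theory, the medium and the question in front of it. No number from the calculation reached it. You can stand in the same place, and here is the whole step on one line: `CC/[CH:9]=[N+:1](/C)[CH2-:8].C[C:5](C(F)(F)F)=[CH2:3]>>CC[C@H:9]1[N:1](C)[CH2:8][C@@:5](C)(C(F)(F)F)[CH2:3]1`.

The step drawn here, read from left to right, is a 1,3-dipolar cycloaddition of an azomethine ylide to an alkene.

Partner A is `[CH2-:8]/[N+:1](C)=[CH:9]\CC`, which bears N1, C8 and C9, and partner B is `[CH2:3]=[C:5](C)C(F)(F)F`, which bears C3 and C5.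

Read the labels off slowly. In partner A, N1 stands between C8 and C9 and carries a methyl group. C9 bears the ethyl group and a hydrogen, and the drawing joins it to N1 by a double bond. C8 is a methylene end with the formal negative charge, and N1 has the formal positive charge. In partner B, C3 is the methylene end of the double bond. C5 is the other end, and it bears a methyl group and a trifluoromethyl group. Two bonds form, C9-C3 and C8-C5, and in the product they close a ring of five atoms: N1, C8, C5, C3 and C9. C9-N1 drops to a single bond, and C3-C5 drops to a single bond.

Now the reasoning from those drawings. The forecaster reasoned that an azomethine ylide should be a high-energy partner for an electron-poor alkene. It thought the trifluoromethyl group on C5 would lower the acceptor orbital of the alkene. The forecaster concluded that the barrier from the complex of the two partners should be modest. The forecaster also expected a strongly exothermic step, with two sigma bonds made from one pi bond and a delocalized ylide. It reasoned that such a step should have an early transition state with long forming bonds. The forecaster judged that C5 would become a quaternary centre, so the approach of C8 should be the harder one. It expected C8-C5 to be the longer bond. The forecaster thought C9 would reach the unsubstituted methylene C3 more easily. It guessed a distance for each forming bond and a figure for the barrier.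

Now to the calculation, starting from the orbitals of the separate partners. The HOMO of partner A at -4.1 eV at B3LYP-D3(BJ)/def2-SVP faces the LUMO of partner B at -0.6 eV at B3LYP-D3(BJ)/def2-SVP. On the other side, the HOMO of partner B at -7.8 eV at B3LYP-D3(BJ)/def2-SVP faces the LUMO of partner A at 0.0 eV at B3LYP-D3(BJ)/def2-SVP. The gap from the HOMO of partner B to the LUMO of partner A at B3LYP-D3(BJ)/def2-SVP, 7.9 eV, is larger than the gap from the HOMO of partner A to the LUMO of partner B at B3LYP-D3(BJ)/def2-SVP, 3.5 eV.

Next comes the saddle point that joins the two ends of the path. The optimised structure has a single imaginary frequency of 185i cm-1. The motion along that mode involves both new bonds. Of the stretching of the two forming bonds in the imaginary mode, C9-C3 makes up 48%.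

Take C9-C3. This new bond ends at a C9-C3 distance of 1.55 Å at the product end of the path. The saddle point has a C9-C3 distance of 2.52 Å at the transition state. The forecast of 2.20 Å for C9-C3 came out 0.32 Å too short.

The other new bond, C8-C5, closes the ring with a C8-C5 distance of 1.57 Å at the product end of the path. At the saddle point the calculation shows a C8-C5 distance of 2.60 Å at the transition state. The forecast of 2.50 Å for C8-C5 came out 0.10 Å too short, which counts as a hit. Setting the pair side by side, C8-C5 at the transition state, 2.60 Å, is longer than C9-C3, 2.52 Å.

Now the energy of that structure. Energies are given in electronic energy at ωB97M-V/def2-TZVP//B3LYP-D3(BJ)/def2-SVP in the gas phase and a barrier is counted from the complex of the two partners, unless something else is named. The step has a barrier of 2.4 kcal/mol above the complex of the two partners, in electronic energy at ωB97M-V/def2-TZVP//B3LYP-D3(BJ)/def2-SVP in the gas phase. The blind forecast of 12.0 kcal/mol for the barrier in electronic energy above the complex of the two partners at ωB97M-V/def2-TZVP//B3LYP-D3(BJ)/def2-SVP in the gas phase came out 9.6 kcal/mol too high. Beyond the saddle point the path runs on to the ring, with a reaction energy that comes to -66.7 kcal/mol between the minima at the two ends of the path, in electronic energy at ωB97M-V/def2-TZVP//B3LYP-D3(BJ)/def2-SVP in the gas phase.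

The last question concerns the bonds themselves, and it needs one convention: charges are IAO charges and bond orders are Wiberg bond orders in the IAO basis, at B3LYP-D3(BJ)/def2-SVP. The saddle point has a C9-C3 bond order of 0.23 at the transition state and a C8-C5 bond order of 0.19. Around N1 the structure shows a C9-N1 bond order of 1.33 and a C8-N1 bond order of 1.35, and the alkene carbons keep a C3-C5 bond order of 1.66.

Charge has also moved between the molecules. Partner A has given up 0.18 e of charge at the transition state, and partner B has taken up 0.18 e of charge at the transition state. At one end of the dipole the calculation pairs C9 with a charge of -0.19 e at the reactant end of the path with C9 with a charge of -0.13 e at the transition state. At the other end it pairs C8 with a charge of -0.38 e at the reactant end of the path with C8 with a charge of -0.31 e at the transition state.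

Now the position of the saddle point along the path. C9-C3 stands at 18% of its change in bond order, and C8-C5 stands at 16% of its change in bond order. On average the two forming bonds stand at 17% of their change in bond order, with a synchronicity of 0.92 at the transition state. C9-C3 and C8-C5 are about equally far along at the transition state. The blind forecast that the transition state would be early holds: the saddle point is early.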